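I start with what is drawn. The alcohol is `C[CH2:7][OH:6]`, and its reacting carbon C7 carries a methyl group, the hydrogen H7 and the hydroxyl oxygen O6, which holds H6. The aldehyde is `CC(C)[CH:4]=[O:9]`. Its carbonyl carbon C4 is doubly bonded to O9 and sits next to a carbon bearing two methyl groups.

Now the bookkeeping. C4-H7 forms. O9-H6 forms. C7-H7 breaks. O6-H6 breaks. C7-O6 rises to a double bond. C4-O9 drops to a single bond. What leaves is `C[CH:7]=[O:6]` and `CC(C)[CH2:4][OH:9]`. The reacting atoms C7, H7, C4, O9, H6 and O6 form a ring of six atoms at the transition state.

What would one expect from the structures alone? The forecaster reasoned that nothing here ties the two oxygens to each other or polarises the carbonyl group. It reasoned that the strong bond from C7 to H7 has to be stretched without help, so the climb should be costly. The alkyl groups on either side were expected to offer no real relief. On the sequence, the forecaster judged the proton H6 to be the easier particle to move. It thought that a shift of H6 toward O9 would build alkoxide character at O6, and that this would then push H7 across. The bond to O9 should therefore change before the bond to C4. The forecaster argued that one primary alcohol and one aldehyde are traded for another such pair, so the saddle point should lie midway. It pictured both transfers as one continuous motion over one saddle, so the path should have one stage.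

Now I walk the path. I fix my conventions before anything else: the level is B3LYP-D3(BJ)/def2-SVP in the gas phase and the energies are given in electronic energy, unless something else is named; a barrier is counted from the complex of the two partners. Also, bond orders are Wiberg bond orders in the IAO basis.

I look at the two hydrogens while each still sits on its old partner: at 24% of the stretch of the path in which the bonds change the electronic energy at B3LYP-D3(BJ)/def2-SVP in the gas phase is 18.2 kcal/mol above the complex of the two partners, with C4-H7 at 1.68 Å (bond order 0.12), O9-H6 at 1.49 Å (0.16), C7-H7 at 1.12 Å (0.82), O6-H6 at 1.01 Å (0.71).

Next I want the top. In the calculation the saddle point stands at a barrier in electronic energy above the complex of the two partners at B3LYP-D3(BJ)/def2-SVP in the gas phase that comes to 30.1 kcal/mol. Beside it I set a barrier in electronic energy above the complex of the two partners at ωB97M-V/def2-TZVP//B3LYP-D3(BJ)/def2-SVP in the gas phase that comes to 34.3 kcal/mol. On the height, the blind forecast of 38.0 kcal/mol for the barrier in electronic energy above the complex of the two partners at B3LYP-D3(BJ)/def2-SVP in the gas phase was 7.9 kcal/mol too high.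

Where on the path is that top? The transition state comes at 51% of the stretch of the path in which the bonds change. As for its position, the blind forecast that the transition state would be central holds: judged by how far the bond changes have come, the transition state is central.

How do the four bonds to hydrogen stand there? At the transition state, C4-H7, O9-H6, C7-H7 and O6-H6 are about equally far along. The sequence: the blind forecast that O9-H6 would change before C4-H7 along the path stays open: the calculation does not settle it.

How many stages does the path have? The forecast that the path would run in one stage holds: the path has a single stage.

I finish at the product end, where I check both hydrogens on their new partners: at 99% of the stretch of the path in which the bonds change the electronic energy at B3LYP-D3(BJ)/def2-SVP in the gas phase is 11.3 kcal/mol above the complex of the two partners, with C4-H7 at 1.11 Å (bond order 0.88), O9-H6 at 0.98 Å (0.77), C7-H7 at 1.87 Å (0.06), O6-H6 at 1.64 Å (0.10).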